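`C/[CH:9]=[CH:4]/[C:8](C(F)(F)F)=[CH:2]\[CH3:3]`

Student: What happens to the hydrogen H3 in this reaction, `C/[CH:9]=[CH:4]/[C:8](C(F)(F)F)=[CH:2]\[CH3:3]>>C[CH2:9]/[CH:4]=[C:8](/C(F)(F)F)[CH:2]=[CH2:3]`?

Tutor: Let us read the drawing atom by atom, starting on the left side. C3 is the carbon of a methyl group, and H3 is one of its three hydrogens. C3 is bonded to C2, and C2 carries one hydrogen of its own and a double bond to C8. C8 bears the trifluoromethyl group and a single bond to C4. C4 has a double bond to C9, and C9 bears the second methyl group of the molecule.

On the right side, the former H3 sits on C9, which now carries two hydrogens, the methyl group and C4. C4 has a double bond to C8, the trifluoromethyl group is still on C8, and C2 has a double bond to C3, which has become a methylene end.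

So H3-C3 breaks and H3-C9 forms. As drawn, from left to right, this step is a [1,5]-sigmatropic hydrogen shift. The carbon skeleton stays as it is, with the same chain from C3 through C2, C8 and C4 to C9.

I will speak of bond orders along the way, and by bond order is meant the Wiberg bond order in the IAO basis. In the drawing, C3-C2 gains double-bond character, C8-C4 rises to a double bond, C2-C8 drops to a single bond and C4-C9 drops to a single bond.

Now for the energies. The setting, unless another is named: electronic energy, B3LYP-D3(BJ)/def2-SVP, the gas phase, with a barrier measured from the minimum at the reactant end of the path.

Keep your eye on H3 and its two carbons, C3 and C9. At 3% of the stretch of the path in which the bonds change, the electronic energy at B3LYP-D3(BJ)/def2-SVP in the gas phase is 15.8 kcal/mol above the minimum at the reactant end of the path, with H3-C9 at 2.02 Å (bond order 0.05), H3-C3 at 1.11 Å (0.89).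

Where does the transition state lie on the way from C3 to C9? The transition state comes at 48% of the stretch of the path in which the bonds change. How far have the forming and breaking bonds come at that point? Early or late is judged here by the bond orders: on average the two forming and breaking bonds have come 51% of their way at the transition state (early under 40%, late over 60%), which makes it central; the place on the way, in per cent of the stretch, is a second measure. What is the height of the climb to that point? The calculation finds a barrier that comes to 35.5 kcal/mol in electronic energy above the minimum at the reactant end of the path at B3LYP-D3(BJ)/def2-SVP in the gas phase. Beside it stands a barrier that comes to 39.6 kcal/mol in electronic energy above the minimum at the reactant end of the path at ωB97M-V/def2-TZVP//B3LYP-D3(BJ)/def2-SVP in the gas phase.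

Do H3-C3 and H3-C9 change together or one after the other? Along the path H3-C3 and H3-C9 change together. Along the path the bonds change in one stage.

Now return to H3, this time on the C9 side. At 76% of the stretch of the path in which the bonds change, the electronic energy at B3LYP-D3(BJ)/def2-SVP in the gas phase is 24.0 kcal/mol above the minimum at the reactant end of the path, with H3-C9 at 1.13 Å (bond order 0.82), H3-C3 at 1.84 Å (0.10). At 76% of that stretch the path is not yet at its end: the energy there lies 20.0 kcal/mol above the minimum at the product end of the path. The calculation gives a reaction energy of 4.0 kcal/mol in electronic energy between the minima at the two ends of the path at B3LYP-D3(BJ)/def2-SVP in the gas phase.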